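Notes to self on the fragmentation of `[H]/N=C/OCCC#N` into `C=CC#N` and `NC=O`, forecast against calculation.

The forecaster thought at once of a retro-ene type fragmentation through a six-membered cyclic arrangement. To the forecaster this was a relative of the thermal elimination of esters, with an imine nitrogen doing the job of the carbonyl oxygen.

What the drawn structures say, for my own orientation. The labelled reaction is `[H]/[N:5]=[CH:3]/[O:4][CH2:8][CH2:2]C#N>>N#C[CH:2]=[CH2:8].[NH2:5][CH:3]=[O:4]`. N5 is double-bonded to C3, C3 carries O4, O4 is bonded to the methylene carbon C8, and C8 is bonded to C2. C2 carries both the cyano group and H2. N5-H2 forms. C2-H2 breaks. O4-C8 breaks. C8-C2 rises to a double bond, C3-O4 rises to a double bond, and N5-C3 drops to a single bond. The six reacting atoms N5, C3, O4, C8, C2 and H2 make up the ring of the transition state.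

Now the forecaster's road to the barrier. The forecaster reasoned that the imine nitrogen should take up a proton more readily than a carbonyl oxygen would, so the hydrogen transfer should be easier than in the ester case. It reasoned that the cyano group on C2 would acidify the bond to H2 by stabilising negative charge on C2 in the transition state. The forecaster argued that the cyano group would also end up conjugated with the new double bond, so the product side should be stabilised. Both effects were expected to push the barrier below that of a plain ester elimination. Against that, the forecaster held that two sigma bonds would have to be cleaved in one cyclic geometry with no outside help, so the barrier should stay that of a high-temperature process.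

On the geometry, the forecaster expected carbanion-like character at C2, with the proton transfer somewhat advanced and the carbon-oxygen cleavage less so. The migrating hydrogen should then sit roughly midway but closer to nitrogen than to carbon. With both events partly done and neither complete, the forecaster judged that the transition state would be central.

Over to the calculation, geometry before energy. At the start the calculation has C2-H2 measuring 1.10 Å at the reactant end of the path and O4-C8 measuring 1.42 Å. At the saddle point it gives 1.17 Å for N5-H2 and 1.56 Å for C2-H2 and 1.63 Å for O4-C8 at the transition state. For comparison, the finished bond appears as N5-H2 measuring 1.02 Å at the product end of the path.

How far is each bond along? A convention is needed here: by bond order is meant the Wiberg bond order in the IAO basis, by charge the IAO charge, at B3LYP-D3(BJ)/def2-SVP. For the hydrogen transfer, N5-H2 stands at 69% of its change in bond order at the transition state, and C2-H2 stands at 69% of its change in bond order. For the carbon-oxygen bond, O4-C8 stands at 29% of its change in bond order. As for the sequence, along the path O4-C8 lags behind C2-H2, and along the path the bonds change in one stage. Across the three bonds, on average the three forming and breaking bonds stand at 56% of their change in bond order at the transition state. The calculation also assigns a synchronicity of 0.76 at the transition state.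

What about charge on C2, the point the forecaster leaned on? The calculation goes from C2 with a charge of -0.29 e at the reactant end of the path to C2 with a charge of -0.45 e at the transition state. The hydrogen in flight goes from H2 with a charge of 0.18 e at the reactant end of the path to H2 with a charge of 0.26 e at the transition state.

Now energies, and the convention for them: what follows is electronic energy at ωB97M-V/def2-TZVP on geometries from B3LYP-D3(BJ)/def2-SVP in the gas phase wherever nothing else is named, with each barrier counted from the minimum at the reactant end of the path. The calculation gives a 39.8 kcal/mol barrier in electronic energy above the minimum at the reactant end of the path at ωB97M-V/def2-TZVP//B3LYP-D3(BJ)/def2-SVP in the gas phase. How much does the choice of functional move this? On this one geometry the barrier in electronic energy above the minimum at the reactant end of the path in the gas phase comes to 34.7 kcal/mol at B3LYP-D3(BJ)/def2-SVP, 40.7 kcal/mol at M06-2X/def2-TZVP and 39.8 kcal/mol at ωB97M-V/def2-TZVP. Across the whole step the calculation gives a reaction energy of -2.5 kcal/mol in electronic energy between the minima at the two ends of the path at ωB97M-V/def2-TZVP//B3LYP-D3(BJ)/def2-SVP in the gas phase.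

Verdicts, item by item. On the barrier: the blind forecast of 40.0 kcal/mol for the barrier in electronic energy above the minimum at the reactant end of the path at ωB97M-V/def2-TZVP//B3LYP-D3(BJ)/def2-SVP in the gas phase came out 0.2 kcal/mol too high, which counts as a hit. On the new bond to nitrogen: the blind forecast of 1.25 Å for N5-H2 at the transition state came out 0.08 Å too long, which counts as a hit. On the breaking bond at carbon: the forecast of 1.40 Å for C2-H2 came out 0.16 Å too short. On the place of the saddle point along the path: the blind forecast that the transition state would be central holds: the transition state is central.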